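What the forecaster had before it in this case were the structures at the two ends of the step, the bonds that change, the level, the medium and the question asked. No energy, length or charge from the calculation was in view. The step as drawn is `COC(OC)[C:6](=[O:9])[N:3](C)[SiH3:8]>>COC(OC)/[C:6]([O:9][SiH3:8])=[N:3]\C`. As drawn, from left to right, this step is a 1,3-shift of a silyl group from nitrogen to oxygen. In the structure on the left, Si8 stands on N3, which also bears a methyl group. C6 is bonded to N3, to O9 and to the dimethoxymethyl group. Si8-O9 forms and Si8-N3 breaks. N3-C6 rises to a double bond, and C6-O9 drops to a single bond.

The forecaster pictured the silyl group swinging across from N3 to O9. It expected Si8 to bridge the two atoms at the saddle point, with both bonds to silicon partly present. The forecaster reasoned that the unit around C6 would have to twist for O9 to reach silicon while N3 was still bonded to it. It argued that this distortion would push the barrier up, while the readiness of silicon to accept bridging would keep it in check. The forecaster thought the dimethoxymethyl group should slightly reduce the nucleophilicity of O9, which should add a little to the barrier. The forecaster reasoned that a strong silicon-oxygen bond would be offset by a carbon-nitrogen double bond weaker than the carbon-oxygen one lost. It concluded that the two ends would lie close in energy, and that the saddle point should stand near the middle of the path. Both bonds to silicon should be stretched at that point, with Si8-N3 the longer of the two.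

The calculation comes next, beginning with the height of the step. Energies are given in electronic energy at ωB97M-V/def2-TZVP//B3LYP-D3(BJ)/def2-SVP in the gas phase, unless something else is named, and a barrier is counted from the minimum at the reactant end of the path. On the geometries optimised at B3LYP-D3(BJ)/def2-SVP, the saddle point's and those of the minima on both sides, the barrier in electronic energy above the minimum at the reactant end of the path in the gas phase comes to 14.5 kcal/mol at B3LYP-D3(BJ)/def2-SVP, 15.7 kcal/mol at M06-2X/6-311+G(d,p), 13.0 kcal/mol at M06-2X/6-31G(d), 11.5 kcal/mol at PBE0-D3(BJ)/def2-TZVP and 12.0 kcal/mol at ωB97M-V/def2-TZVP. The blind forecast of 25.0 kcal/mol for the barrier in electronic energy above the minimum at the reactant end of the path at ωB97M-V/def2-TZVP//B3LYP-D3(BJ)/def2-SVP in the gas phase came out 13.0 kcal/mol too high. The step as a whole comes with a reaction energy in electronic energy between the minima at the two ends of the path at ωB97M-V/def2-TZVP//B3LYP-D3(BJ)/def2-SVP in the gas phase that comes to 4.2 kcal/mol. At this level the step is more uphill than the forecast of two ends close in energy suggested.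

The geometry comes next, and the breaking bond starts from Si8-N3 at 1.80 Å at the reactant end of the path. Next comes Si8-N3 at 2.03 Å at the transition state. The forecast of 2.10 Å for Si8-N3 came out 0.07 Å too long, which counts as a hit. The forming bond appears in the optimised structure as Si8-O9 at 1.93 Å. The forecast of 2.00 Å for Si8-O9 came out 0.07 Å too long, which counts as a hit. The path closes with Si8-O9 at 1.72 Å at the product end of the path.

What remains is the character of the saddle point, which has a single imaginary frequency of 275i cm-1. Of the stretching of the two forming and breaking bonds in the imaginary mode, Si8-O9 makes up 54%. The charges are IAO charges and the bond orders are of Wiberg's kind, in the IAO basis, at B3LYP-D3(BJ)/def2-SVP. The two bonds to silicon carry an Si8-O9 bond order of 0.46 at the transition state and an Si8-N3 bond order of 0.46. Around C6, the structure has an N3-C6 bond order of 1.58 and a C6-O9 bond order of 1.28. Si8-O9 stands at 59% of its change in bond order, and Si8-N3 stands at 47% of its change in bond order. Along the path the bonds change in one stage. The two forming and breaking bonds have made 53% of their change in bond order on average at the transition state. The blind forecast that the transition state would be central holds: the saddle point is central.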